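Look at what has to be made and broken in `OC[C:3](CCC/[CH:1]=[CH:6]/[CH:4]=[CH2:7])=[CH2:5]>>OC[C@@:3]12CCC[C@@H:1]1[CH:6]=[CH:4][CH2:7][CH2:5]2`. Two bonds form, C7-C5 and C1-C3. Now go through the drawn double bonds: C1-C6, C7-C4 and C5-C3 each drop to a single bond, while C4-C6 rises to a double bond. What do you get? The product has a six-membered ring of C1, C6, C4, C7, C5 and C3, fused at C1-C3 to a five-membered ring, and C3 carries the hydroxymethyl group. The step drawn here, read from left to right, is an intramolecular Diels-Alder reaction.

Where do the structures come from? The saddle point and the minima on both sides were optimised at B3LYP-D3(BJ)/def2-SVP in the gas phase, and at that saddle point the ring fusion is cis. So here are your questions. How high is the barrier on this set of geometries, and how far does the number differ from level to level? Unless the sentence names something else, read every energy as electronic energy at B3LYP-D3(BJ)/def2-SVP in the gas phase and every barrier as measured from the reactant at its lowest located minimum.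

Start with the level that found the geometries. The calculation arrives at a barrier of 25.7 kcal/mol in electronic energy above the reactant at its lowest located minimum at B3LYP-D3(BJ)/def2-SVP in the gas phase. What about the same basis set with the dispersion term left off? There you have a barrier of 30.1 kcal/mol in electronic energy above the reactant at its lowest located minimum at B3LYP/def2-SVP//B3LYP-D3(BJ)/def2-SVP in the gas phase. Change the basis set next, on those same geometries, and you read a barrier of 29.8 kcal/mol in electronic energy above the reactant at its lowest located minimum at B3LYP/6-31G(d)//B3LYP-D3(BJ)/def2-SVP in the gas phase. And another functional with another basis set? For that one you read a barrier of 29.1 kcal/mol in electronic energy above the reactant at its lowest located minimum at M06-2X/def2-TZVP//B3LYP-D3(BJ)/def2-SVP in the gas phase.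

Now the whole step, from one end of the path to the other. You begin with a -32.5 kcal/mol reaction energy in electronic energy between the reactant and the product, each at its lowest located minimum at B3LYP-D3(BJ)/def2-SVP in the gas phase. Next in the same order comes a -29.5 kcal/mol reaction energy in electronic energy between the reactant and the product, each at its lowest located minimum at B3LYP/def2-SVP//B3LYP-D3(BJ)/def2-SVP in the gas phase. Then you have a -29.3 kcal/mol reaction energy in electronic energy between the reactant and the product, each at its lowest located minimum at B3LYP/6-31G(d)//B3LYP-D3(BJ)/def2-SVP in the gas phase. The last level on those geometries gives a -33.5 kcal/mol reaction energy in electronic energy between the reactant and the product, each at its lowest located minimum at M06-2X/def2-TZVP//B3LYP-D3(BJ)/def2-SVP in the gas phase.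

Back to the barrier, and now set the other levels against the level of the geometries. Take them in the order you just heard. With B3LYP-D3(BJ)/def2-SVP as the reference, B3LYP/6-31G(d)//B3LYP-D3(BJ)/def2-SVP gives a barrier, counted from the reactant at its lowest located minimum, that is 4.1 kcal/mol higher, in electronic energy in the gas phase. Turning to the other functional, with B3LYP-D3(BJ)/def2-SVP as the reference, M06-2X/def2-TZVP//B3LYP-D3(BJ)/def2-SVP gives a barrier, counted from the reactant at its lowest located minimum, that is 3.4 kcal/mol higher, in electronic energy in the gas phase. What does the dispersion term do on its own? At B3LYP-D3(BJ)/def2-SVP, in electronic energy, the D3(BJ) dispersion term lowers the barrier, counted from the reactant at its lowest located minimum, by 4.4 kcal/mol.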